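What sits on and beside the reacting atoms of `CO[C:11]1=[CH:2][C@H:1]2[O:6][C:7](=O)[C@@H:3]1[C:8](SC)=[C:5]2C>>CO[c:11]1[cH:2][cH:1][c:5](C)[c:8](SC)[cH:3]1.O=[C:7]=[O:6]`? C3 and C1 are the two bridgeheads, and each carries one hydrogen. C3 is bonded to C11, which bears a methoxy group, and to C8, which bears a methylthio group. C1 is bonded to C5, which bears a methyl group, and to C2, which bears only hydrogen. The carbonyl carbon C7 joins C3 to the ring oxygen O6, and O6 is bonded to C1. What has to change? As drawn, C3-C7 and C1-O6 break. The bridge leaves as `O=C=O`. What stays behind is `COc1ccc(C)c(SC)c1`, a benzene ring with the three groups on it.

The step drawn here, read from left to right, is a retro-Diels-Alder loss of carbon dioxide from the bicyclic adduct of a 2-pyrone and an alkyne.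

From these structures the forecaster reasoned that the new benzene ring and the stable small molecule would pay for the two lost bonds. It expected the step to run strongly downhill on the electronic surface. The forecaster pictured both bonds lengthening in one motion. The growing benzene ring should steady that saddle point. The methoxy and methylthio groups might help slightly as donors. The polar C1-O6 bond should also part with ease.

How high is the barrier, and what exactly does that word count? One convention comes first: what follows is electronic energy at ωB97M-V/def2-TZVP on geometries from B3LYP-D3(BJ)/def2-SVP in the gas phase wherever nothing else is named, with each barrier counted from the reactant at its lowest located minimum. The calculation finds a barrier in electronic energy above the reactant at its lowest located minimum at ωB97M-V/def2-TZVP//B3LYP-D3(BJ)/def2-SVP in the gas phase that comes to 17.3 kcal/mol. On that height, the blind forecast of 26.0 kcal/mol for the barrier in electronic energy above the reactant at its lowest located minimum at ωB97M-V/def2-TZVP//B3LYP-D3(BJ)/def2-SVP in the gas phase was 8.7 kcal/mol too high.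

What happens once the molecule vibrates? With zero-point energy included, the figure is a barrier in electronic energy with zero-point energy above the reactant at its lowest located minimum at ωB97M-V/def2-TZVP//B3LYP-D3(BJ)/def2-SVP in the gas phase that comes to 16.0 kcal/mol. Enthalpy is the next thing to ask about, and there the answer is a barrier in enthalpy above the reactant at its lowest located minimum at ωB97M-V/def2-TZVP//B3LYP-D3(BJ)/def2-SVP in the gas phase that comes to 15.9 kcal/mol. What of free energy? In the harmonic treatment the answer is a barrier in free energy (harmonic, 1 atm) above the reactant at its lowest located minimum at ωB97M-V/def2-TZVP//B3LYP-D3(BJ)/def2-SVP in the gas phase that comes to 16.2 kcal/mol. And with the geometry method alone? There, going from electronic energy to free energy (harmonic, 1 atm) at B3LYP-D3(BJ)/def2-SVP in the gas phase lowers the barrier, counted from the reactant at its lowest located minimum, by 1.1 kcal/mol. Low modes need a separate question: with them treated after Grimme, the calculation reaches a barrier in free energy (low modes after Grimme, 1 atm) above the reactant at its lowest located minimum at ωB97M-V/def2-TZVP//B3LYP-D3(BJ)/def2-SVP in the gas phase that comes to 16.0 kcal/mol.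

A free energy's standard state is the concentration at which each dissolved species is taken to stand. Which numbers apply at that reference? The harmonic treatment then has a barrier in free energy (harmonic, 1 M) above the reactant at its lowest located minimum at ωB97M-V/def2-TZVP//B3LYP-D3(BJ)/def2-SVP in the gas phase that comes to 16.2 kcal/mol. The Grimme treatment has a barrier in free energy (low modes after Grimme, 1 M) above the reactant at its lowest located minimum at ωB97M-V/def2-TZVP//B3LYP-D3(BJ)/def2-SVP in the gas phase that comes to 16.0 kcal/mol.

Where does the step lead? The path ends with a reaction energy in electronic energy between the minima at the two ends of the path at ωB97M-V/def2-TZVP//B3LYP-D3(BJ)/def2-SVP in the gas phase that comes to -43.3 kcal/mol. The geometry method alone has a reaction energy in electronic energy between the minima at the two ends of the path at B3LYP-D3(BJ)/def2-SVP in the gas phase that comes to -49.0 kcal/mol. The two products show a reaction energy in electronic energy between the separate, relaxed molecules of the two sides at ωB97M-V/def2-TZVP//B3LYP-D3(BJ)/def2-SVP in the gas phase that comes to -38.5 kcal/mol. The blind forecast of -50.0 kcal/mol for the reaction energy in electronic energy between the separate, relaxed molecules of the two sides at ωB97M-V/def2-TZVP//B3LYP-D3(BJ)/def2-SVP in the gas phase was 11.5 kcal/mol too low.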